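Notes for later, starting from the drawing: `CC(C)O[C:7](/[CH:2]=[N:9]/C)=[C:1](\C)[CH3:3]>>CC(C)O/[C:7](=[CH:2]/[NH:9]C)[C:1](C)=[CH2:3]`. C7 carries the isopropoxy group through its oxygen and is double-bonded to C1. C1 carries two methyl groups, and one of them is C3, which holds H3. C2 bears a single hydrogen and is double-bonded to N9, and N9 carries a methyl group.

The step drawn here, read from left to right, is a [1,5] sigmatropic shift of hydrogen from a methyl group, cis to the imine carbon and facing the lone pair of nitrogen, to the nitrogen of a 1-azadiene, giving a dienamine.

Reading the two sides of the drawing: H3-N9 forms and H3-C3 breaks. C3-C1 rises to a double bond, C1-C7 drops to a single bond, C7-C2 rises to a double bond and C2-N9 drops to a single bond.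

The saddle point and the minima on both sides were optimised at B3LYP-D3(BJ)/def2-SVP in the gas phase. The other levels below are single points on those structures. Open questions: how high is the saddle point above the reactant, where does the product lie, and how far do these numbers differ from level to level?

Here the level is B3LYP-D3(BJ)/def2-SVP in the gas phase, energies are told in electronic energy and a barrier is measured from the reactant at its lowest located minimum, save where something else is named. The calculation gives a barrier that comes to 28.3 kcal/mol in electronic energy above the reactant at its lowest located minimum at B3LYP-D3(BJ)/def2-SVP in the gas phase. The product side carries a reaction energy of 6.7 kcal/mol in electronic energy between the reactant and the product, each at its lowest located minimum at B3LYP-D3(BJ)/def2-SVP in the gas phase.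

Next stop is B3LYP/def2-SVP, the same recipe minus the dispersion term. It returns a barrier that comes to 29.5 kcal/mol in electronic energy above the reactant at its lowest located minimum at B3LYP/def2-SVP//B3LYP-D3(BJ)/def2-SVP in the gas phase. For the product side it has a reaction energy of 7.2 kcal/mol in electronic energy between the reactant and the product, each at its lowest located minimum at B3LYP/def2-SVP//B3LYP-D3(BJ)/def2-SVP in the gas phase. At B3LYP-D3(BJ)/def2-SVP, in electronic energy, the D3(BJ) dispersion term lowers the barrier, counted from the reactant at its lowest located minimum, by 1.2 kcal/mol.

Now a change of basis set: B3LYP-D3(BJ)/6-31G(d) keeps the functional and the dispersion term. It returns a barrier that comes to 32.0 kcal/mol in electronic energy above the reactant at its lowest located minimum at B3LYP-D3(BJ)/6-31G(d)//B3LYP-D3(BJ)/def2-SVP in the gas phase. The product side carries a reaction energy of 10.5 kcal/mol in electronic energy between the reactant and the product, each at its lowest located minimum at B3LYP-D3(BJ)/6-31G(d)//B3LYP-D3(BJ)/def2-SVP in the gas phase. In electronic energy in the gas phase, the change from B3LYP-D3(BJ)/def2-SVP to B3LYP-D3(BJ)/6-31G(d)//B3LYP-D3(BJ)/def2-SVP raises the barrier, counted from the reactant at its lowest located minimum, by 3.7 kcal/mol.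

Then another functional with another basis set, M06-2X/6-311+G(d,p). It returns a barrier that comes to 31.1 kcal/mol in electronic energy above the reactant at its lowest located minimum at M06-2X/6-311+G(d,p)//B3LYP-D3(BJ)/def2-SVP in the gas phase. For the product side it has a reaction energy of 6.4 kcal/mol in electronic energy between the reactant and the product, each at its lowest located minimum at M06-2X/6-311+G(d,p)//B3LYP-D3(BJ)/def2-SVP in the gas phase. In electronic energy in the gas phase, the change from B3LYP-D3(BJ)/def2-SVP to M06-2X/6-311+G(d,p)//B3LYP-D3(BJ)/def2-SVP raises the barrier, counted from the reactant at its lowest located minimum, by 2.8 kcal/mol.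

What about ωB97X-D/6-311+G(d,p), on that same basis set? It returns a barrier that comes to 31.1 kcal/mol in electronic energy above the reactant at its lowest located minimum at ωB97X-D/6-311+G(d,p)//B3LYP-D3(BJ)/def2-SVP in the gas phase. The product side carries a reaction energy of 7.2 kcal/mol in electronic energy between the reactant and the product, each at its lowest located minimum at ωB97X-D/6-311+G(d,p)//B3LYP-D3(BJ)/def2-SVP in the gas phase. In electronic energy in the gas phase, the change from B3LYP-D3(BJ)/def2-SVP to ωB97X-D/6-311+G(d,p)//B3LYP-D3(BJ)/def2-SVP raises the barrier, counted from the reactant at its lowest located minimum, by 2.8 kcal/mol.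

Last on my page comes a barrier that comes to 32.5 kcal/mol in electronic energy above the reactant at its lowest located minimum at ωB97M-V/def2-TZVP//B3LYP-D3(BJ)/def2-SVP in the gas phase. For the product side there is a reaction energy of 7.7 kcal/mol in electronic energy between the reactant and the product, each at its lowest located minimum at ωB97M-V/def2-TZVP//B3LYP-D3(BJ)/def2-SVP in the gas phase. In electronic energy in the gas phase, the change from B3LYP-D3(BJ)/def2-SVP to ωB97M-V/def2-TZVP//B3LYP-D3(BJ)/def2-SVP raises the barrier, counted from the reactant at its lowest located minimum, by 4.2 kcal/mol.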